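I start with what is drawn. One molecule is `O[CH:9]=[O:5]`. Its carbon C9 carries a hydrogen, a hydroxyl group and a double bond to O5. The other molecule is `N[C:4](N)=[N:1]O`. Its carbon C4 carries two amino groups and a double bond to N1. N1 itself carries a hydroxyl group.

Now the product, `N[C:4]1(N)[O:5][CH:9](O)[N:1]1O`. I trace the connections. N1 is now joined to C9. C4 is now joined to O5. So two bonds form: N1-C9 is a new bond, and C4-O5 is a new bond. What happens to the two double bonds? C9-O5 drops to a single bond. C4-N1 drops to a single bond. The product ring, as drawn, holds C4, O5, C9 and N1, so it has four members. All substituents stay where they were: both amino groups on C4, one hydroxyl group on C9, one on N1.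

At the saddle point the reacting atoms form a ring of four atoms. I commit to that and move on.

Now I need an energy, and an energy needs a convention. Here it is: energies are given in electronic energy at B3LYP-D3(BJ)/def2-SVP in the gas phase, unless something else is named, and a barrier is counted from the separated molecules. The saddle point and the minima on both sides were optimised at that level. Every other level is a single point on those structures.

How high is the barrier at the geometry's own level? For this step the calculation gives a 28.2 kcal/mol barrier in electronic energy above the separated molecules at B3LYP-D3(BJ)/def2-SVP in the gas phase.

What does each of the other levels give? How large is each shift? I take them one after another.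

I begin with the level of the closest name. The single points yield a 33.2 kcal/mol barrier in electronic energy above the separated molecules at B3LYP/def2-SVP//B3LYP-D3(BJ)/def2-SVP in the gas phase. As for the shift, in electronic energy in the gas phase, the change from B3LYP-D3(BJ)/def2-SVP to B3LYP/def2-SVP//B3LYP-D3(BJ)/def2-SVP raises the barrier, counted from the separated molecules, by 5.0 kcal/mol.

Next level. The computed value is a 32.6 kcal/mol barrier in electronic energy above the separated molecules at M06-2X/def2-TZVP//B3LYP-D3(BJ)/def2-SVP in the gas phase. Against my starting level, in electronic energy in the gas phase, the change from B3LYP-D3(BJ)/def2-SVP to M06-2X/def2-TZVP//B3LYP-D3(BJ)/def2-SVP raises the barrier, counted from the separated molecules, by 4.4 kcal/mol.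

One level remains. It comes out as a 30.8 kcal/mol barrier in electronic energy above the separated molecules at ωB97M-V/def2-TZVP//B3LYP-D3(BJ)/def2-SVP in the gas phase. Set beside the starting level, in electronic energy in the gas phase, the change from B3LYP-D3(BJ)/def2-SVP to ωB97M-V/def2-TZVP//B3LYP-D3(BJ)/def2-SVP raises the barrier, counted from the separated molecules, by 2.6 kcal/mol.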